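Bonds to make and break in `C=[CH:2]/[C:6](=[C:4](/N)C(N)=O)[NH2:1]>>C=[CH:2][C:4](N)(C(N)=O)[C-:6]=[NH2+:1]`: C4-C2 has to form, C6-C2 has to break. A class means here the same pattern of bonds that form, break or change their order, between the same elements; its members are steps of two public data sets, computed anew.

Start with the reactant, `C=[CH:2]/[C:6]([NH2:1])=[C:4](/N)C(N)=O`: an open chain with no ring and no formal charge. Its reacting double bond runs between C4 and C6, and neither of these carbons bears a hydrogen. C6 carries the amino nitrogen N1 and the vinyl group, attached through C2, the inner vinyl carbon; C2 holds one hydrogen and is double-bonded to an unlabelled methylene end. C4 carries a second amino group, unlabelled, and a primary amide group, attached through its carbonyl carbon.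

So the vinyl group changes its carbon: C2 is bonded to C6 on the left of the arrow and to the neighbouring C4 on the right, and its double bond to the methylene end stays as drawn. Two other bonds change order in the same step: C6-N1 rises to a double bond, and C4-C6 drops to a single bond. At the saddle point C2, C4 and C6 form a three-membered ring, and C6-N1 lies outside it.

What is new in the product, `C=[CH:2][C:4](N)([C-:6]=[NH2+:1])C(N)=O`: C4 is a quaternary carbon, bearing the vinyl group, its amino group, the amide group and C6. C6 has two neighbours, C4 and N1, and bears a formal negative charge. N1, double-bonded to C6, keeps two hydrogens and bears a formal positive charge.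

On geometries from B3LYP-D3(BJ)/def2-SVP throughout: electronic energies in the gas phase, with barriers from the minimum at the reactant end of the path. 60.8 kcal/mol at M06-2X/def2-TZVP, 60.3 kcal/mol at ωB97M-V/def2-TZVP: this step's barrier moves by -0.5 kcal/mol between the two. That move has a median of -0.3 kcal/mol in its class (116 steps computed alike) and runs from -1.1 kcal/mol to +0.6 kcal/mol in eight of ten: this step lies inside that span. Between M06-2X/def2-TZVP and ωB97M-V/def2-TZVP the class's median move is small, -0.3 kcal/mol: on a next step of this class computed alike it is the allowance that counts: 0.9 kcal/mol around the barrier at M06-2X/def2-TZVP with the median added, as in eight of ten or more of these steps. On this step itself 60.8 kcal/mol with the median added gives 60.5 kcal/mol, 0.2 kcal/mol from the 60.3 kcal/mol at ωB97M-V/def2-TZVP: within that allowance; taken as it is, the barrier at M06-2X/def2-TZVP misses that at ωB97M-V/def2-TZVP by 0.5 kcal/mol; this step is one of the 116 steps counted.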